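`F/[CH:4]=[CH:6]/COC/[CH:7]=[CH:9]/[CH:8]=[CH2:2]`

One fluorine sits on C4, two hydrogens on C2, one hydrogen on each of C6, C7, C8 and C9, and a methylene group bound to oxygen on each of C6 and C7: `F/[CH:4]=[CH:6]/COC/[CH:7]=[CH:9]/[CH:8]=[CH2:2]>>F[C@@H:4]1[CH2:2][CH:8]=[CH:9][C@@H:7]2COC[C@H:6]21`.

As drawn, from left to right, this step is an intramolecular Diels-Alder reaction.

Which atoms make up the two reacting parts? C7, C9, C8 and C2 form the diene: a double bond between C7 and C9, joined through the single bond C8-C9 to a double bond between C8 and C2. C2 is the methylene end of the chain. C4 and C6 share the third double bond, and they form the dienophile, a fluorine-bearing alkene.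

What links these parts? A tether of three atoms runs from C6 to C7: a methylene group, then the oxygen, then a second methylene group. Diene and dienophile belong to one chain, and no second molecule takes part.

Which bonds change? Two bonds form. C2-C4 forms between the methylene end of the diene and the carbon that bears fluorine. C7-C6 forms between the other end of the diene and the alkene carbon that carries the tether. C4-C6 drops to a single bond. C9-C7 drops to a single bond. C2-C8 drops to a single bond. C8-C9 rises to a double bond.

What is new in the product? A six-membered carbocycle of C4, C2, C8, C9, C7 and C6 now stands in the molecule, with its one double bond between C8 and C9. The tether and the new bond between C6 and C7 close a five-membered ring that holds the oxygen. C4 bears fluorine, one hydrogen, C2 and C6, and C2 is a ring methylene group. C4, C6 and C7 are stereocentres as drawn.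

Both barriers count from the reactant at its lowest located minimum, at B3LYP-D3(BJ)/def2-SVP in the gas phase, with geometries and harmonic frequencies of that level; in this class one molecule passes through the saddle point. Zero-point energy is what a molecule's vibrations keep at absolute zero; a barrier takes in its change from starting point to saddle point. The barrier goes from 27.0 kcal/mol in electronic energy to 27.4 kcal/mol with zero-point energy: by +0.4 kcal/mol. 338 reactions of the class are counted: their median correction is +0.8 kcal/mol, and four of five run from +0.4 kcal/mol to +1.1 kcal/mol. Among these reactions a correction of +0.8 kcal/mol brought the electronic barrier to the one with zero-point energy, within a margin of 0.4 kcal/mol, in at least four cases in five. For this reaction the sum is 27.8 kcal/mol, the computed barrier 27.4 kcal/mol: a gap of 0.4 kcal/mol, inside the margin.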